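Note to self, read the drawing before anything else. The alkyne `[CH:8]#[C:3]c1cccc(OC)c1` is terminal: C8 carries one hydrogen, and C3 carries the aryl ring, with a methoxy group meta to the alkyne on that ring. The other molecule, `C[S:4][OH:9]`, has a methyl group on S4, and S4 is singly bonded to O9, which carries H9. Labelled, the whole step is `COc1cccc([C:3]#[CH:8])c1.C[S:4][OH:9]>>COc1cccc([C:3](=[CH2:8])[S@@:4](C)=[O:9])c1`. As drawn, from left to right, this step is a syn addition of a sulfenic acid to an alkyne over five centres, giving the vinyl sulfoxide. The carbons C3 and C8 are the two ends of the triple bond, and each one picks up a new partner. Two bonds form and one breaks: C8-H9 forms at the terminal carbon, C3-S4 forms at the carbon that carries the ring, and O9-H9 breaks. C8-C3 is drawn triple on the left and double on the right. What is new in `[CH2:8]=[C:3](c1cccc(OC)c1)[S@@:4](C)=[O:9]`: C8 is a methylene end with two hydrogens, C3 bears sulfur beside the ring, and S4, drawn as a stereocentre, bears the methyl group, C3 and a doubly bonded O9, with no hydrogen left on oxygen. One level throughout, B3LYP-D3(BJ)/def2-SVP, gas phase, geometries and harmonic frequencies included; in this class two molecules meet at the saddle point; each barrier is taken from the separated molecules. A barrier with zero-point energy is the electronic barrier plus the change in the energy that vibrations retain at absolute zero. This step's barrier is 5.9 kcal/mol in electronic energy and 4.1 kcal/mol with zero-point energy: a correction of -1.8 kcal/mol. 338 of this class's steps give a median correction of -1.3 kcal/mol; their middle four fifths span -1.6 kcal/mol to -0.7 kcal/mol; the step told here lies under that range. Take 1.3 kcal/mol off a further step's electronic barrier to estimate its barrier with zero-point energy; of the class's counted steps at least four in five lay within the margin, 0.6 kcal/mol. The rule's answer for this step is 4.6 kcal/mol, the calculated barrier 4.1 kcal/mol; they part by 0.5 kcal/mol: inside the margin; the margin is the greater distance from the median to an end of the range, so a step past the end nearer the median may still fall inside it.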